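The forecaster thought of a shift of carbon between two neighbouring nitrogens as soon as it saw `C[N-:7][N+:4](=[CH2:6])[CH2:8]N` beside `C[N:7]([N:4]=[CH2:6])[CH2:8]N`.

What do the drawn structures say? In the reactant N4 carries a formal positive charge, is doubly bonded to C6 and bears the carbon C8 of the aminomethyl group. Its neighbour N7 carries a formal negative charge and a methyl group. In the product both formal charges are gone. C8-N4 breaks and C8-N7 forms, so C8, N4 and N7 make up a ring of three atoms at the saddle point.

How high did the forecaster put the barrier? The forecaster reasoned that a carbon bridging two adjacent atoms is electronically costly, so that the barrier should not be small. It reasoned that the amino group on C8 could feed lone-pair density into the bridging carbon, which should ease the loosening of the old bond. The forecaster pictured the negative nitrogen as pushing toward C8 and the positive nitrogen as a good leaving group. The barrier was therefore expected to be moderate.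

Where did the forecaster place the transition state? The forecaster argued that cancelling the two charges should release much energy. An early transition state was expected on those grounds, with the breaking bond only moderately stretched and the forming bond still long.

What does the geometry at the saddle point look like? The calculation gives lengths of 2.49 Å for C8-N7 and 2.26 Å for C8-N4 at the transition state.

How far has each bond changed there? A word on terms: by bond order is meant the Wiberg bond order in the IAO basis, by charge the IAO charge, at B3LYP-D3(BJ)/def2-SVP on the data set's geometries. The calculation gives a bond order of 0.20 for C8-N7 at the transition state and a bond order of 0.21 for C8-N4. On each bond's share: C8-N7 has made 19% of its change in bond order, and C8-N4 has made 77% of its change in bond order. On the pair: the two forming and breaking bonds have made 48% of their change in bond order on average. The double bond beside them shows a bond order of 1.61 for C6-N4.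

How are the energies counted? For the energies, what follows is electronic energy at B3LYP-D3/TZVP in the gas phase wherever nothing else is named, with each barrier counted from the reactant as the data set optimised it on its own. The RGD1 data set reports no path followed from this saddle point at a DFT level; it assigned the saddle point to this reaction with a trained classifier; the energies, at B3LYP-D3/TZVP, are the set's own, and the bond orders and charges are ours, at B3LYP-D3(BJ)/def2-SVP on the set's geometries.

How high is the barrier? The calculation gives a barrier in electronic energy at B3LYP-D3/TZVP in the gas phase (above the reactant as the data set optimised it on its own) that comes to 41.1 kcal/mol.

What separates the two sides? The calculation gives a reaction energy in electronic energy at B3LYP-D3/TZVP in the gas phase (between the molecules of the two sides, each as the data set optimised it on its own) that comes to -19.3 kcal/mol. For the back reaction it gives a reverse barrier of 60.4 kcal/mol in electronic energy at B3LYP-D3/TZVP in the gas phase (above the product as the data set optimised it on its own).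

What became of the forecast, item by item? On the barrier: the blind forecast of 22.0 kcal/mol for the barrier in electronic energy at B3LYP-D3/TZVP in the gas phase (above the reactant as the data set optimised it on its own) was 19.1 kcal/mol too low.

On the forming bond: the blind forecast of 2.15 Å for C8-N7 at the transition state was 0.34 Å too short.

On the breaking bond: the forecast of 1.85 Å for C8-N4 was 0.41 Å too short.

On the position of the transition state: the blind forecast that the transition state would be early does not hold: the saddle point is central.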